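`CO[C:8]1=[CH:4]C[CH:6]=[CH:3]1.c1coc([CH:9]=[O:7])n1`

Note to self: the ring to keep in view has six reacting atoms at the saddle point, C6, C3, C8, C4, O7 and C9, and they belong to this reaction: `CO[C:8]1=[CH:4]C[CH:6]=[CH:3]1.c1coc([CH:9]=[O:7])n1>>CO[C:8]1=[CH:3][C@H:6]2C[C@@H:4]1[O:7][C@@H:9]2c1ncco1`.

The step drawn here, read from left to right, is a hetero-Diels-Alder reaction of a diene with a heterodienophile.

Left side first. The five-membered carbon ring carries a methoxy group on C8. It has one double bond between C8 and C4 and another between C6 and C3, with a single bond between C3 and C8 and a methylene linking C4 and C6. The partner is an aldehyde on a five-membered ring that holds nitrogen and oxygen; C9 is the carbonyl carbon and O7 its oxygen. Now the changes. C6-C9 forms. C4-O7 forms. C3-C8 rises to a double bond. C6-C3 drops to a single bond, C8-C4 drops to a single bond, and C9-O7 drops to a single bond. In the product the methylene bridges C4 and C6, the methoxy group is still on C8, and the five-membered ring of the partner hangs on C9.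

This saddle point is the exo one. It and the minima on both sides were optimised at B3LYP-D3(BJ)/def2-SVP; the other two levels are single points on those structures. Open points: which way does each other level shift the barrier, and by how much? How high is the barrier at each level? And what is the reaction energy at each?

What follows is electronic energy at B3LYP-D3(BJ)/def2-SVP in the gas phase, with each barrier counted from the separated molecules, wherever nothing else is named. First the level that keeps the basis set and swaps the functional. Going from B3LYP-D3(BJ)/def2-SVP to PBE0-D3(BJ)/def2-SVP//B3LYP-D3(BJ)/def2-SVP, in electronic energy in the gas phase, lowers the barrier, counted from the separated molecules, by 3.4 kcal/mol. Next the level that differs in both functional and basis set. Going from B3LYP-D3(BJ)/def2-SVP to ωB97X-D/6-311+G(d,p)//B3LYP-D3(BJ)/def2-SVP, in electronic energy in the gas phase, raises the barrier, counted from the separated molecules, by 4.6 kcal/mol.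

Level by level, with the saddle point and the minima on both sides kept as optimised at B3LYP-D3(BJ)/def2-SVP, the barrier in electronic energy above the separated molecules in the gas phase comes to 17.4 kcal/mol at B3LYP-D3(BJ)/def2-SVP, 14.0 kcal/mol at PBE0-D3(BJ)/def2-SVP and 22.0 kcal/mol at ωB97X-D/6-311+G(d,p).

Now the two ends of the path, left side against product. At the geometry's own level the calculation has a reaction energy of -10.3 kcal/mol between the separate, relaxed molecules of the two sides, in electronic energy at B3LYP-D3(BJ)/def2-SVP in the gas phase. The single points with the swapped functional yield a reaction energy of -19.0 kcal/mol between the separate, relaxed molecules of the two sides, in electronic energy at PBE0-D3(BJ)/def2-SVP//B3LYP-D3(BJ)/def2-SVP in the gas phase. The remaining level gives a reaction energy of -11.2 kcal/mol between the separate, relaxed molecules of the two sides, in electronic energy at ωB97X-D/6-311+G(d,p)//B3LYP-D3(BJ)/def2-SVP in the gas phase.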